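At the reactant end of the path, before any bond has started to change, the whole step can be written out from its labelled structures: `C[n:1]1[n:9][n:6][c:7](CC2OCCO2)[n:4]1>>C[N-:1][N+:4]#[C:7]CC1OCCO1.[N:9]#[N:6]`. The step drawn here, read from left to right, is a loss of dinitrogen from a 2,5-disubstituted tetrazole to a nitrile imine.

The reactant, `C[n:1]1[n:9][n:6][c:7](CC2OCCO2)[n:4]1`, is one molecule with no formal charge, built around a five-membered ring of four nitrogen atoms and one carbon atom. Going round that ring from the atom with the methyl group, the sequence is N1, N9, N6, C7, N4, with N4 joined to N1 to complete the circuit. The methyl group sits on N1. C7 carries a methylene group, and that methylene group links to a second five-membered ring, a dioxolane. It is attached there at the carbon that stands between the two oxygen atoms, and the remaining two ring positions are methylene carbons. N4, N6 and N9 bear no substituent. The two substituted positions of the tetrazole, N1 and C7, are thus separated by N4 on one side and by N9 and N6 on the other.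

Two bonds break, C7-N6 and N1-N9, and both belong to the tetrazole ring. No new bond joins two atoms that were unbonded in the reactant. Cutting these two ring bonds opens the ring and sets the N9 and N6 pair free as a separate molecule, `[N:9]#[N:6]`, which carries neither substituent. N9-N6 is drawn there as a triple bond. The other product is `C[N-:1][N+:4]#[C:7]CC1OCCO1`. In that structure, C7-N4 is drawn as a triple bond, N4 carries a formal positive charge and N1 a formal negative charge, so the two formal charges cancel. N1 stays attached to N4 and keeps its methyl group. C7 keeps its methylene group, and the dioxolane ring stands unchanged on that methylene group, one atom away from C7. Both breaking bonds therefore run from a ring atom to an unsubstituted nitrogen atom, one starting at the carbon with the methylene group and the other at the nitrogen with the methyl group.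

At B3LYP-D3(BJ)/def2-SVP in the gas phase: electronic energies, counted from the minimum at the reactant end of the path; a bond's progress is the share made of its change in Wiberg bond order between the path's two ends. 42.7 kcal/mol up to the saddle point, +21.6 kcal/mol from end to end of the path. The saddle point has C7-N6 at 1.79 Å (bond order 0.54) and N1-N9 at 2.17 Å (bond order 0.33). 68%: so far, on the mean, the two breaking bonds have come at the saddle point; over 74 steps of the class, computed alike, the median is 68%, and the middle eight tenths run from 67% to 71%: this step lies at that median. Cut in two at their median reaction energy, +20.4 kcal/mol, these steps stand so: the less uphill half has its saddle points at a median of 68%, the other half at 69%: within a point of each other: in this class the two halves do not part; this step is of the more uphill half. Its class beside two others computed alike, in the order of their median reaction energies; each gives that median and the median of how far the bonds have come at the saddle points: a Diels-Alder reaction, 3,848 steps: -34.9 kcal/mol, 35%; a 4 pi electrocyclic ring closure of a pentadienyl cation, 43 steps: -19.5 kcal/mol, 29%; this step's class, 74 steps: +20.4 kcal/mol, 68%. Within 3 points of the median of this step's class: there lie eight of ten or more of its steps, and so much a next step of the class has to allow for.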